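Notes to self on the fork from `[CH3:4][C:2]([CH3:3])=N` plus `O[OH:7]`. Read the drawing before anything else. C2 is the imine carbon: it is double-bonded to a nitrogen that carries one hydrogen, and it bears two methyl groups, C3 and C4. The peroxide has two oxygens, each with a hydrogen; O7 is the oxygen that reacts and H7 is the hydrogen on it, while the other hydroxyl group takes no part in the listed changes.

Channel 2 is `C[C:2](=N)[CH3:3].O[OH:7]>>[H]/N=[C:2](\C)[O:7]O.[CH4:3]`. C2-O7 forms, C3-H7 forms, O7-H7 breaks and C3-C2 breaks. The products are methane and `[H]/N=C(\C)OO`. Channel 1 is `C[C:2](=N)[CH3:4].O[OH:7]>>[CH4:4].[H]/N=[C:2](/C)[O:7]O`. Here C2-O7 forms, C4-H7 forms, O7-H7 breaks and C4-C2 breaks, and methane comes with `[H]/N=C(/C)OO`. The bookkeeping has the same shape in both: two bonds form, two break, and the reacting atoms make a ring of four atoms at the transition state. The fork is only about which methyl group is given up, and the two hydroperoxide products differ in the geometry drawn about the carbon-nitrogen double bond.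

What would one say from the structures alone? The forecaster reasoned that the two methyl groups differ only in which side of the nitrogen they face, the side of its hydrogen or the side of its lone pair. It reasoned that the demands on the imine carbon would be identical in both four-centre arrangements. The forecaster thought that any difference could come only from weak side contacts, such as the remote hydroxyl group leaning toward the nitrogen lone pair. It judged that such effects should be tiny and should point to neither side, and it expected the two barriers to be essentially equal.

Conventions for the energies: the level is B3LYP-D3/TZVP in the gas phase and the energies are given in electronic energy, unless something else is named; a barrier is counted from the separate reactants, each as the data set optimised it on its own. The energies are the RGD1 data set's own, at B3LYP-D3/TZVP; the set assigned each saddle point to its reaction with a trained classifier and reports no path followed from any of them at a DFT level; bond orders and charges are ours, at B3LYP-D3(BJ)/def2-SVP on the data set's geometries. On which barrier stands where, the blind forecast that the two barriers would come out about the same does not hold: the barrier in electronic energy at B3LYP-D3/TZVP in the gas phase (above the separate reactants, each as the data set optimised it on its own) on channel 2, 75.7 kcal/mol, is higher than that on channel 1, 69.2 kcal/mol. For the size of the separation, the blind forecast of 0.5 kcal/mol for the gap between the two barriers in electronic energy at B3LYP-D3/TZVP in the gas phase (above the separate reactants, each as the data set optimised it on its own) came out 6.0 kcal/mol too small.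

The difference as computed: the barrier in electronic energy at B3LYP-D3/TZVP in the gas phase (above the separate reactants, each as the data set optimised it on its own) of channel 2 lies 6.5 kcal/mol above that of channel 1. No winner is named among these channels: the data set holds further channels from this reactant that are not told here.

Now the product sides, which differ only in that double-bond geometry: the reaction energy in electronic energy at B3LYP-D3/TZVP in the gas phase (between the molecules of the two sides, each as the data set optimised it on its own) on channel 1, -11.9 kcal/mol, and that on channel 2, -11.9 kcal/mol, are about the same.

Next, the two saddle points themselves. A word on definitions for later: the bond orders are of Wiberg's kind, in the IAO basis and the charges are IAO charges, at B3LYP-D3(BJ)/def2-SVP on the data set's geometries. What they share goes quickly: the two channels are about the same in the mean share of their change in bond order that the four forming and breaking bonds have made and the charge on C2, all at the transition state, and the transition state is central in both channels.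

What sets them apart begins with how evenly the four bonds have changed: the synchronicity at the transition state of channel 1, 0.81, is smaller than that at the transition state of channel 2, 0.89. For channel 1 the calculation resolves some pairs of bonds. Around the new carbon-oxygen bond, C4-H7 is further along than C2-O7 at the transition state of channel 1, and at the transition state of channel 1, C2-O7 is less advanced than O7-H7. Around the departing methyl group, at the transition state of channel 1, C4-C2 is further along than C4-H7, and C4-C2 is further along than C2-O7 at the transition state of channel 1. For channel 2 I have no such pairwise statement to write down.

Charges on the ring atoms come next. The leaving methyl carbon carries a charge of -0.60 e on C3 at the transition state of channel 2 and a charge of -0.60 e on C4 at the transition state of channel 1. For the hydrogen handed over, the charge on H7 at the transition state of channel 2, 0.31 e, is more positive than that at the transition state of channel 1, 0.28 e. For the attacking oxygen, the charge on O7 at the transition state of channel 2, -0.29 e, is more positive than that at the transition state of channel 1, -0.41 e.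

Does the charge on O7 at the transition state go along with the barrier in this pair?

In this pair the lower barrier in electronic energy at B3LYP-D3/TZVP in the gas phase goes with the more negative charge on O7 at the transition state.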